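Exam question: in the step `[CH:5]#[N+:1][NH-:9].CS(=O)(=O)/[CH:3]=[CH:4]/C>>CS(=O)(=O)[C@@H:3]1[NH:9][N:1]=[CH:5][C@H:4]1C`, which bonds change, and what barrier does the calculation give for it?

The bonds change in a ring of five reacting atoms at the saddle point: C5, N1 and N9 from one partner, C3 and C4 from the other. The three-atom partner is an open chain: C5 carries one hydrogen and a triple bond to N1, N1 bears a formal positive charge, and N9 carries one hydrogen and a formal negative charge. The alkene partner has a double bond between C3 and C4; C3 bears the methylsulfonyl group and C4 bears a methyl group, and each of the two carbons also carries one hydrogen. The ends of the chain are the atoms that join the alkene: C5 joins C4, the carbon with the methyl group, and N9 joins C3, the carbon with the sulfonyl group. So C5-C4 forms and N9-C3 forms, two new bonds, and no bond breaks. C5-N1 drops to a double bond, and C4-C3 drops to a single bond. N1-N9 is drawn as a single bond on both sides. Each of C5, N9, C3 and C4 gains one new neighbour, whereas N1 has C5 and N9 as its neighbours on both sides. The product as drawn is a five-membered ring of three carbons and two nitrogens, with no formal charges, a hydrogen on N9, and stereocentres at C3 and C4. The bonds to the methylsulfonyl and methyl groups stand outside the list of bonds that change. What remains is the height of the saddle point.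

Energies are electronic, at B3LYP-D3(BJ)/def2-SVP; the barrier is counted from the complex of the two partners; each number in a solvent rests on single points at the gas-phase geometries and is set against the gas phase; 0.5 kcal/mol or less counts as about the same. For this step the calculation gives a barrier of 10.5 kcal/mol in the gas phase. Acetonitrile raises the barrier by 0.4 kcal/mol in the conductor-like model and raises it by 0.4 kcal/mol in SMD: both count as about the same as in the gas phase. Toluene raises the barrier by 0.2 kcal/mol in the conductor-like model and raises it by 0.2 kcal/mol in SMD: both count as about the same as in the gas phase. Between the two solvents in the conductor-like model the barrier differs by 0.2 kcal/mol, which counts as about the same. Charges are IAO charges. The labelled atoms are C5, N1 and N9 of the chain and C3 and C4 of the alkene, and at them C5-C4 and N9-C3 form, C5-N1 drops to a double bond and C4-C3 drops to a single bond. The labelled atoms bear 0.20 e less charge, whatever its sign, at the transition state than at the reactant end of the path. In every 100 steps computed alike whose labelled atoms bear over 0.10 e less charge, signs aside, at the transition state, acetonitrile in the conductor-like model lowers the barrier in 31, raises it in 33 and leaves it about the same in 36: this step belongs to the 36 with about the same barrier; in SMD acetonitrile leaves this step's barrier about the same.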